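`C[C:7](C)=[N+:6](C1CC1)[BH3-:3]>>C[CH:7](C)[N:6](C1CC1)[BH2:3]`

`COC(OC)[N+:6]([BH3-:3])=[C:7](C)C>>COC(OC)[N:6]([BH2:3])[CH:7](C)C`

Taken from left to right as drawn, each of the two reactions is a hydride shift from boron to carbon in the Lewis adduct of a borane and an imine.

One change separates the two left-hand structures: the group on N6 is cyclopropyl in the cyclopropyl member and dimethoxymethyl in the dimethoxymethyl member. Left-hand side of each reaction: one molecule, with N6 formally positive and double-bonded to C7, which bears two methyl groups. B3 is attached to N6, is formally negative and holds three hydrogens, H3 among them. Right-hand side: again one molecule, this time with no formal charges. For both members, H3-C7 is the new bond and B3-H3 breaks, which leaves two hydrogens on B3. C7-N6 drops to a single bond. Note the position of the changed group: it sits on N6 on both sides, directly on an atom whose bonds change, and next to C7 and B3. In the cyclopropyl member, N6 is attached to a carbon of the three-membered ring. In the dimethoxymethyl member, N6 is attached to a carbon bearing one hydrogen and two methoxy groups, and the oxygens of those groups stand two bonds from N6.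

The four numbers rest on the structures optimised at B3LYP-D3(BJ)/def2-SVP; two reaction energies within 1.0 kcal/mol of each other are too close to call; otherwise the more negative one is named as the lower; both reaction energies are defined alike: the difference between the reactant and the product, each at its lowest located minimum, with the left-hand side subtracted; gas phase and electronic energy are common to the four reaction energies.

For the reaction energy at B3LYP/def2-SVP the calculation returns -24.2 kcal/mol for the cyclopropyl member and -26.7 kcal/mol for the dimethoxymethyl member; the two differ by 2.5 kcal/mol, with the dimethoxymethyl member the lower.

The cyclopropyl member's reaction energy at B3LYP-D3(BJ)/def2-SVP amounts to -24.1 kcal/mol, the dimethoxymethyl member's to -26.4 kcal/mol: the dimethoxymethyl member is lower in reaction energy by 2.3 kcal/mol.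

The difference, the dimethoxymethyl member's reaction energy less the cyclopropyl member's, is what a formal exchange would cost or give: the dimethoxymethyl member's reaction forwards together with the cyclopropyl member's backwards.

From B3LYP/def2-SVP to B3LYP-D3(BJ)/def2-SVP, +0.1 kcal/mol is the shift of the cyclopropyl member's reaction energy and +0.3 kcal/mol that of the dimethoxymethyl member's; the difference between the two changes by 0.2 kcal/mol, from -2.5 kcal/mol to -2.3 kcal/mol.

From 95 reactions of this class 130 pairs were formed and counted: a reaction energy shifts by 0.3 kcal/mol in the median, a difference by 0.2 kcal/mol (sizes only); eight in ten differences change by 0.5 kcal/mol at most; 83 pairs can be ranked at B3LYP/def2-SVP, and at B3LYP-D3(BJ)/def2-SVP the ranking is unchanged in 78, reversed in none and lost, as too close, in 5; this pair was itself counted for the class.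

Looking ahead to the next pair of this class, take the difference at B3LYP-D3(BJ)/def2-SVP to be its value at B3LYP/def2-SVP: within 0.5 kcal/mol of that value eight times out of ten; of the 83 ranked pairs the ranking survives in 78; a difference changes by 0.2 kcal/mol in the median, a reaction energy on its own shifts by 0.3 kcal/mol: more, though not twice as much; the accuracy of either level is not what these counts test.

For this pair the rule is off by 0.2 kcal/mol, a miss within the 0.5 kcal/mol that covers eight pairs in ten; and the dimethoxymethyl member keeps the lower reaction energy from B3LYP/def2-SVP to B3LYP-D3(BJ)/def2-SVP.

How often such an estimate holds was counted on some computed cases of the class; for further cases it may hold less often.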